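A: Which bonds change when this one molecule rearranges, and what is the barrier of that step?

B: Start with the groups on the reacting atoms in `C/[N:6]=[C:9](/N)[C:8](=[O:1])[NH:7]O>>C[N:6]([C:9](N)=[C:8]=[O:1])[NH:7]O`. N6 carries a methyl group and is double-bonded to C9. C9 carries an amino group and is joined to C8. C8 is a carbonyl carbon, double-bonded to O1. N7, attached to C8, carries one hydrogen and a hydroxyl group, which makes this end of the molecule a hydroxamic acid group.

This step is classed by the bonds that change in it: a nitrogen-nitrogen bond forms, a carbon-nitrogen bond breaks, a carbon-carbon single bond becomes a double bond and a carbon-nitrogen double bond becomes a single bond; the other members are steps that start from one molecule, taken from a public data set and computed anew, that share this pattern. Of a structure only the changing bonds, and which of them have an atom in common, decide on membership; 9 non-hydrogen atoms is the largest member's size.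

Now take the labelled atoms bond by bond. N7 starts on C8 and ends on N6: the N7-C8 bond breaks and the N7-N6 bond forms. N6 and C8 are both attached to C9, and at the saddle point N6, C9, C8 and N7 form a four-membered ring, with O1 outside it. The C9-N6 bond drops to a single bond, and the C8-C9 bond rises to a double bond. The product is a ketene: C8 now bears C9 and O1, each by a double bond; C9 bears the amino group and N6; N6 bears the methyl group, C9 and N7; N7 bears its hydrogen, its hydroxyl group and N6.

One level throughout, B3LYP-D3(BJ)/def2-SVP, gas phase, geometries and harmonic frequencies included; in this class one molecule passes through the saddle point; each barrier is taken from the minimum at the reactant end of the path. The energy that vibrations keep at absolute zero, the zero-point energy, differs between starting point and saddle point: that difference is added to the electronic barrier. This step's barrier goes from 84.3 kcal/mol in electronic energy to 82.7 kcal/mol with zero-point energy: by -1.6 kcal/mol. Counted over 56 of the class's steps, the correction has a median of -2.1 kcal/mol; the middle four fifths reach from -2.8 kcal/mol to -1.5 kcal/mol; the step told here lies inside that range. Taking 2.1 kcal/mol off the electronic barrier of each of these steps gave the one with zero-point energy to within 0.7 kcal/mol in at least four cases in five: the margin to keep. On this step the rule predicts 82.2 kcal/mol, the calculation finds 82.7 kcal/mol, 0.5 kcal/mol away, inside the margin.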